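The bonds to be made, and those that lose order, are read by their atom labels from the step as drawn: `CCC/[C:5](C)=[S+:1]/[O-:3].C[C:9]#[C:6]Br>>CCC[C@:5]1(C)[S:1][O:3][C:6](Br)=[C:9]1C`. The step drawn here, read from left to right, is a 1,3-dipolar cycloaddition of a sulfine (a thiocarbonyl oxide) to an alkyne.

The sulfine is the molecule on the left. Its carbon, C5, carries a methyl group and an unbranched propyl chain and stands in a double bond to S1. S1 bears the formal positive charge and is joined by a single bond to O3, which bears the formal negative charge. C5 and O3 are the two ends of this three-atom unit, with S1 between them. The alkyne is a chain of three carbons: C9 carries a methyl group, C6 carries a bromine atom, and C9-C6 is drawn as a triple bond. Neither of these two carbons bears a hydrogen.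

Two bonds form. C5-C9 joins the carbon of the sulfine to the methyl-bearing alkyne carbon, and O3-C6 joins the oxygen of the sulfine to the bromine-bearing alkyne carbon. In the same step, C5-S1 drops to a single bond and C9-C6 drops to a double bond. S1-O3 is drawn as a single bond on both sides of the arrow.

The product is a neutral five-membered ring of C5, S1, O3, C6 and C9, with no formal charge on S1 or O3. C5 is now a stereocentre, drawn with a defined configuration, and the ring double bond joins C6, with its bromine, to C9, with its methyl group.

Both barriers count from the separated molecules, at B3LYP-D3(BJ)/def2-SVP in the gas phase, with geometries and harmonic frequencies of that level; in this class two molecules meet at the saddle point. Vibrations keep half a quantum each even at absolute zero: the zero-point energy; its change on the way to the saddle point goes into the barrier. In electronic energy 17.8 kcal/mol, with zero-point energy 18.7 kcal/mol: this reaction's correction comes to +0.9 kcal/mol. Over 615 counted reactions of the class: a median of +1.0 kcal/mol, +0.7 kcal/mol to +1.3 kcal/mol for four in five. What to try on a further reaction of the class: add 1.0 kcal/mol, allow a margin of 0.3 kcal/mol; at least four cases in five stayed inside that. Here: 18.8 kcal/mol by the sum, 18.7 kcal/mol by the calculation: 0.1 kcal/mol apart, inside the margin.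

How often such an estimate holds was counted on some computed cases of the class; for further cases it may hold less often.

The def2-SVP basis is too small for the bonds of oxidised sulfur. This step's electronic barrier is better taken from ωB97M-V/def2-TZVP, which on the same geometries gives 27.1 kcal/mol.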